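Question: what does the transition state of the reaction `C/[CH:8]=[S+:6]/[O-:5].CC(=O)[C:2]#[CH:4]>>CC(=O)[C:2]1=[CH:4][C@@H:8](C)[S:6][O:5]1` look like, and what does it cost to reach it?

The forecaster thought of a dipolar cycloaddition across an activated triple bond. Partner A is `C/[CH:8]=[S+:6]/[O-:5]`, which bears O5, S6 and C8, and partner B is `[CH:4]#[C:2]C(C)=O`, which bears C2 and C4. C8 carries a methyl group and a hydrogen, C4 carries a hydrogen, and C2 carries the acetyl group. The bonds C8-C4 and O5-C2 form, so the product is a ring of five atoms: C2, C4, C8, S6 and O5. In that ring C2 and C4 remain joined by a double bond, the C8-S6 double bond has become a single bond, and S6 is bonded to both C8 and O5.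

The forecaster reasoned that the acetyl group would make C4 the electrophilic end of the triple bond. It reasoned that C8 would act as a carbanion-like carbon and attack C4. The forecaster expected C8-C4 to be the more developed of the two new bonds at the transition state. It argued that O5-C2 would lag because carbon attack would lead and because the acetyl group would stabilise the charge developing on C2. The forecaster guessed a distance for each forming bond, with C8-C4 the shorter of the two.

The forecaster reasoned that the triple bond would be stiff and that its distortion would cost something noticeable. It thought that the ketone would lower the barrier somewhat. The forecaster guessed one figure for that barrier, counted from the complex of the two partners. It expected both forming bonds to stay long against their product values and the pi systems to be only modestly bent. The forecaster concluded that the transition state would be early.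

The calculation locates a saddle point with a single imaginary frequency of 404i cm-1. The path has a single stage. How long are the two forming bonds at that point? The optimised structure has C8-C4 at 2.07 Å at the transition state. The forecast of 2.12 Å for C8-C4 came out 0.05 Å too long, which counts as a hit. The oxygen end of the new ring shows O5-C2 at 2.39 Å. The forecast of 2.50 Å for O5-C2 came out 0.11 Å too long, which counts as a hit. For comparison, the finished ring has C8-C4 at 1.51 Å at the product end of the path and O5-C2 at 1.36 Å.

Energies now enter the argument, and energies are given in electronic energy at ωB97M-V/def2-TZVP//B3LYP-D3(BJ)/def2-SVP in the gas phase, unless something else is named, and a barrier is counted from the complex of the two partners. Which orbitals face each other as the partners meet? Partner A brings the HOMO of partner A at -6.7 eV at B3LYP-D3(BJ)/def2-SVP and the LUMO of partner A at -2.0 eV at B3LYP-D3(BJ)/def2-SVP. Partner B brings the HOMO of partner B at -7.4 eV at B3LYP-D3(BJ)/def2-SVP and the LUMO of partner B at -1.8 eV at B3LYP-D3(BJ)/def2-SVP. The gap from the HOMO of partner A to the LUMO of partner B at B3LYP-D3(BJ)/def2-SVP, 4.9 eV, is smaller than the gap from the HOMO of partner B to the LUMO of partner A at B3LYP-D3(BJ)/def2-SVP, 5.4 eV.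

What does it take to bend the two partners into their saddle-point shapes? The electronic distortion energy of partner B at B3LYP-D3(BJ)/def2-SVP in the gas phase, 8.2 kcal/mol, is smaller than that of partner A, 12.1 kcal/mol. Opposite this cost stands an electronic interaction energy of -14.1 kcal/mol between the two distorted partners at the transition state at B3LYP-D3(BJ)/def2-SVP in the gas phase.

Now the climb itself. From the isolated pair, the calculation arrives at a barrier in electronic energy above the separated molecules at B3LYP-D3(BJ)/def2-SVP in the gas phase that comes to 6.3 kcal/mol. The figure that answers the question is a barrier in electronic energy above the complex of the two partners at ωB97M-V/def2-TZVP//B3LYP-D3(BJ)/def2-SVP in the gas phase that comes to 24.0 kcal/mol. The blind forecast of 14.0 kcal/mol for the barrier in electronic energy above the complex of the two partners at ωB97M-V/def2-TZVP//B3LYP-D3(BJ)/def2-SVP in the gas phase came out 10.0 kcal/mol too low. Over the whole path the calculation has a reaction energy of -49.0 kcal/mol in electronic energy between the minima at the two ends of the path at ωB97M-V/def2-TZVP//B3LYP-D3(BJ)/def2-SVP in the gas phase.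

The last question concerns the position of the saddle point on the path. For the bonds involved, the charges are IAO charges and the bond orders are of Wiberg's kind, in the IAO basis, at B3LYP-D3(BJ)/def2-SVP. The two new bonds show a C8-C4 bond order of 0.42 at the transition state and an O5-C2 bond order of 0.20. Within the old framework of the partners the calculation has a C8-S6 bond order of 1.30, a C4-C2 bond order of 2.45 and an S6-O5 bond order of 1.20. Expressed as progress, C8-C4 stands at 41% of its change in bond order, and O5-C2 stands at 19% of its change in bond order. The two forming bonds have made 30% of their change in bond order on average. The two new bonds are assigned a synchronicity of 0.63 at the transition state. In the motion across the saddle point, C8-C4 makes up 81% of the stretching of the two forming bonds in the imaginary mode, and O5-C2 makes up 19% of the stretching of the two forming bonds in the imaginary mode. As for its place on the path, the blind forecast that the transition state would be early holds: the transition state is early.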